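What happens to the bonds in the step `C[C:6](Cl)=[C:4]=O.CCC[CH:5]=[O:1]>>CCC[C@@H:5]1[C@:6](C)(Cl)[C:4](=O)[O:1]1`, and how high is its barrier?

Two bonds have to be made, C6-C5 and C4-O1. Nothing has to be broken: C6-C4 drops to a single bond, and C5-O1 drops to a single bond.

Now the two partners as drawn. The ketene is a chain of three atoms, C6, C4 and an unlabelled oxygen, joined by two double bonds, with C4 in the centre. C6 carries a methyl group and a chlorine atom and has no hydrogen. In the aldehyde, C5 carries a propyl group and one hydrogen, and it is double-bonded to O1. Each double bond that takes part gives both of its atoms to the new connections: C6 and C4 from the ketene, C5 and O1 from the aldehyde. The other double bond at C4, the one to the unlabelled oxygen, stays as drawn and appears in the product as a carbonyl group.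

The product as drawn holds a four-membered ring of three carbons and one oxygen. Going round it, O1 is bonded to C5, C5 to C6, C6 to C4 and C4 to O1. This makes the product a cyclic ester, with O1 as the ring oxygen and C4 as the carbonyl carbon. C5 keeps its propyl group and its hydrogen, and C6 keeps its methyl group and its chlorine atom, and both of these carbons are stereocentres as drawn. No atom leaves: the product holds every atom of both partners.

How high is the saddle point between the partners and the product?

No structure was relaxed in a solvent: each number there rests on single points at the gas-phase geometries and is set against the gas phase; energies are electronic, at B3LYP-D3(BJ)/def2-SVP, the barrier counted from the complex of the two partners; 0.5 kcal/mol or less counts as about the same.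

For this step the calculation finds a barrier of 23.7 kcal/mol in the gas phase.

Acetonitrile lowers the barrier by 3.0 kcal/mol in the conductor-like model and lowers it by 3.4 kcal/mol in SMD.

Toluene lowers the barrier by 1.6 kcal/mol in the conductor-like model and lowers it by 1.7 kcal/mol in SMD.

In the conductor-like model the barrier comes out 1.4 kcal/mol lower in acetonitrile than in toluene.

The charges are IAO charges.

The labelled atoms as drawn are C4, the centre of the ketene chain, C6, the carbon with the methyl group and the chlorine atom, C5, the aldehyde carbon, and O1, the aldehyde oxygen; C6-C5 and C4-O1 form at them, C6-C4 drops to a single bond, and C5-O1 drops to a single bond.

The labelled atoms bear 0.15 e less charge, whatever its sign, at the transition state than at the reactant end of the path.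

Of every 100 steps computed alike whose labelled atoms bear over 0.10 e less charge, signs aside, at the transition state, acetonitrile in the conductor-like model lowers the barrier in 31, leaves it about the same in 36 and raises it in 33: this step is one of the 31 with the lower barrier; in SMD acetonitrile lowers this step's barrier.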